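The reacting atoms of the step `CS[C:4](=[S:3])[O:6][CH2:9][CH2:1]c1cccc(F)c1>>CS[C:4]([SH:3])=[O:6].Fc1cccc([CH:1]=[CH2:9])c1` lie along one chain: the thiocarbonyl carbon C4, which bears the methylsulfanyl group, then O6, then the methylene carbon C9, then the benzylic carbon C1, which bears a meta-fluorophenyl ring. As drawn, from left to right, this step is a Chugaev elimination. The reactant is a neutral xanthate ester. C4 carries a double bond to S3, a single bond to O6 and the sulfur of the methylsulfanyl group; that sulfur and its methyl carbon carry no label and stand outside the bonds that change. O6 links C4 to the two-carbon chain, and C9 bears two hydrogens besides its bonds to O6 and C1. C1 bears the aryl ring, H1 and one further hydrogen. The fluorine sits on the ring, meta to the ring carbon attached to C1. S3 and H1 stand at the two ends of the sequence S3, C4, O6, C9, C1, H1. At the saddle point the reacting atoms form a ring of six atoms. Two bonds break, H1-C1 and C9-O6, and this cuts the molecule into two products. The new H1-S3 bond forms. C1-C9 rises to a double bond in the fluorostyrene `[CH2:9]=[CH:1]c1cccc(F)c1`, which keeps the aryl ring on C1. O6-C4 rises to a double bond and C4-S3 drops to a single bond in `CS[C:4](=[O:6])[SH:3]`, where S3 now bears the former H1 and C4 keeps the methylsulfanyl group. Barriers from the reactant at its lowest located minimum, in electronic energy, in the gas phase, on geometries optimised at B3LYP-D3(BJ)/def2-SVP. The barrier of this step: 45.6 kcal/mol at M06-2X/def2-TZVP; 44.1 kcal/mol at ωB97M-V/def2-TZVP; the move, -1.5 kcal/mol. Among the 105 steps of its class computed alike the median move is -1.6 kcal/mol; between -2.0 kcal/mol and -1.1 kcal/mol lie eight of ten: this step lies inside that span. What to allow for on a next step of this class computed alike: 0.5 kcal/mol around the barrier at M06-2X/def2-TZVP with the class's median added, as in eight of ten or more of these steps. For this step too the sum came within the allowance: 44.0 kcal/mol, 0.1 kcal/mol from its barrier at ωB97M-V/def2-TZVP; taken as it is, the barrier at M06-2X/def2-TZVP misses that at ωB97M-V/def2-TZVP by 1.5 kcal/mol; this step is one of the 105 steps counted.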